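The methyl member: `[CH:7]#[N+:5][NH-:1].C/[CH:4]=[CH:3]/C>>C[C@@H:4]1[CH:7]=[N:5][NH:1][C@H:3]1C`

The nitro member: `[CH:7]#[N+:5][NH-:1].C/[CH:4]=[CH:3]/[N+](=O)[O-]>>C[C@H:4]1[CH:7]=[N:5][NH:1][C@@H:3]1[N+](=O)[O-]`

Taken from left to right as drawn, the one reaction is a 1,3-dipolar cycloaddition of a nitrile imine to an alkene and so is the other.

One group separates the two: the methyl group on C3 of the methyl member is a nitro group in the nitro member. On each left-hand side stand two molecules: the nitrile imine, a chain of C7, N5 and N1 with a positive formal charge on N5 and a negative one on N1, and an alkene with its double bond between C3 and C4. Each right-hand side is one molecule, a ring of five atoms: N1, N5, C7, C4 and C3. It has two bonds that the left-hand side lacks: C7-C4 and N1-C3. No bond is gone: C4-C3 drops to a single bond, the C7-N5 triple bond stands as a double bond, and the formal charges on N5 and N1 are absent. The changed group is bonded to C3 on both sides, directly on an atom whose bonds change; on the right-hand side that atom carries the new bond to N1.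

Which member has the lower, that is the more negative, reaction energy is said only for differences above 1.0 kcal/mol; the four reaction energies are electronic energies, computed for the gas phase; both reaction energies are defined alike: the difference between the separate, relaxed molecules of the two sides, with the left-hand side subtracted; structures are not part of the comparison: reactants and products are those optimised at B3LYP-D3(BJ)/def2-SVP for both levels.

Taken at M06-2X/def2-TZVP, the reaction energy is -64.5 kcal/mol in the methyl member's case and -67.2 kcal/mol in the nitro member's: a difference of 2.7 kcal/mol, and the nitro member lies lower.

For the reaction energy at ωB97M-V/def2-TZVP the calculation returns -67.7 kcal/mol for the methyl member and -70.6 kcal/mol for the nitro member, so that the nitro member lies 2.9 kcal/mol lower.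

The difference, the nitro member's reaction energy less the methyl member's, is what a formal exchange would cost or give: the nitro member's reaction forwards together with the methyl member's backwards.

The shifts from M06-2X/def2-TZVP to ωB97M-V/def2-TZVP are -3.2 kcal/mol (the methyl member) and -3.4 kcal/mol (the nitro member); the difference reads -2.7 kcal/mol at M06-2X/def2-TZVP and -2.9 kcal/mol at ωB97M-V/def2-TZVP and so changes by 0.2 kcal/mol.

For this class the count runs over 149 pairs, which draw on 178 reactions: the median sizes are 3.3 kcal/mol for the shift of a reaction energy and 0.2 kcal/mol for the change of a difference; in eight pairs out of ten the change stays at 0.5 kcal/mol or less; for the 97 pairs that can be ranked at M06-2X/def2-TZVP, the ranking at ωB97M-V/def2-TZVP is the same in 94, reversed in none and too close to call in 3; that count includes this pair.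

For a pair of the class that was not counted, carry the difference at M06-2X/def2-TZVP over unchanged; eight times out of ten the difference at ωB97M-V/def2-TZVP lies within 0.5 kcal/mol of that; the lower member stays the lower in 94 of 97 pairs that can be ranked; one reaction energy alone shifts by 3.3 kcal/mol in the median, at least double the 0.2 kcal/mol of a difference; agreement between the two settings is counted; the accuracy of either level is a separate matter.

This pair: a change of 0.2 kcal/mol in the difference, within the 0.5 kcal/mol that covers eight pairs in ten; and the nitro member keeps the lower reaction energy from M06-2X/def2-TZVP to ωB97M-V/def2-TZVP.

How often such an estimate holds was counted on some computed cases of the class; for further cases it may hold less often.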